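I start with what sits next to the metal. `[CoH:4]<-1(<-[P:2](C)(C)C)(<-[C-]#[O+])(<-[C-]#[O+])<-[CH2:1]=[CH:3]1Cn1ncc2n(c(nc2C)CCC)c1=O>>[Co:4](<-[C-]#[O+])(<-[P:2](C)(C)C)([CH2:1][CH2:3]Cn1c(n2c(nc(C)c2cn1)CCC)=O)<-[C-]#[O+]`. In the starting complex Co4 holds trimethylphosphine and two carbon monoxide ligands. H4 sits on Co4 too, and C1 and C3 hold on together as one alkene. From C3 a methylene leads to a fused pair of nitrogen rings with a carbonyl, a methyl group and a propyl group. The change drawn is an insertion of an alkene into a cobalt-hydrogen bond that gives the linear alkyl. I pick the atoms to follow. C3-H4 forms while Co4-H4 and Co4-C3 turn into an agostic contact. Both geometries and energies were taken from a neural network potential named OrbMol v2; OrbMol v2 approximates ωB97M-V/def2-TZVPD, and a small network taught at that level on similar steps corrected both geometries and energies. The complex was computed as a singlet throughout.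

The forecaster had the structures, the type of step, the method and a remark on the start, and no number. The forecaster read the start as a saturated hydride, with H4 opposite the phosphine and the alkene lying among the carbonyls. It reasoned that the alkene had to turn about its axis to the metal before its carbons could reach H4, and that this turn gave up back-donation the carbonyls already contested, at a moderate cost. It judged the hydride labile under the push of the phosphine opposite, which kept the barrier modest. It expected the ring-bearing group on C3 to add only slight crowding and little contact with the metal. It reasoned that the product, an unsaturated alkyl with an open site, would win back much of the loss through a returning contact from the new carbon-hydrogen bond, leaving the step slightly uphill. It pictured the saddle point as a tight arrangement of Co4, H4 and C3, with Co4-H4 stretched only a little and C3-H4 already well closed.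

Now I read the calculation. The scale is gas-phase electronic energy, from the starting form. The step takes a climb of 9.6 kcal/mol to the saddle point. One initial conformer stands behind the barrier. The guess of 14.0 kcal/mol for the barrier proved 4.4 kcal/mol too high. The step ends 3.7 kcal/mol above its start, which leaves a return barrier of 5.9 kcal/mol. For the end minus the start the guess stood at 4.0 kcal/mol, 0.3 kcal/mol too high.

I follow the hydrogen first. C3-H4 is 1.60 Å at the top and 1.18 Å at the finish. On C3-H4 at the saddle the forecaster offered 1.68 Å, which is 0.08 Å too long. Co4-H4 is 1.46 Å at the outset, 1.49 Å at the top and 1.69 Å at the finish. On Co4-H4 at the saddle the forecaster gave 1.56 Å, which is 0.07 Å too long. I turn to the carbons on the metal. Co4-C3 is 2.07 Å at the outset, 2.08 Å at the top and 2.18 Å at the finish. Co4-C1 is 2.03 Å at the top and 1.95 Å at the finish. At the outset C3-C1 is 1.40 Å, at the top 1.42 Å, at the finish 1.50 Å. I check the angle at H4. At the top the angle Co4-H4-C3 comes to 84°. Then I look at the phosphine. At the top Co4-P2 stands at 2.18 Å; it is 2.25 Å at the outset and 2.22 Å at the finish. I step back to the whole shape around the metal. At the start the alkene lies across the line from Co4 to H4, and at the saddle point it is still partly turned. At the start P2 stands opposite H4 on Co4, and at the end it stands beside H4. The drawing omits it, but at the end H4 and C3 are still held by Co4, an agostic contact. I finish with my bookkeeping. The electronic energies contain no zero-point energy, while a hydrogen moves in this step. Forms with the ligands rearranged were not computed. No other reactive group of the molecule was tested. The drawing fixed which carbon ends on cobalt, and the calculation did not choose it.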